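How high is the barrier when one molecule hands two hydrogens to another, and how close did a forecast from the structures alone come?

Start with what the forecaster had in front of it. It could see the two structures, the bonds that change, the level and the medium; it could see no number from the calculation, neither an energy nor a length. Partner A is `[NH2:5][CH:9]=O`, which bears H9, N5, H5 and C9, and partner B is `NN[CH:6]=[O:2]`, which bears O2 and C6.

Read the drawings first. Partner A carries H9 on its carbonyl carbon C9 and H5 on its nitrogen N5. Partner B has a carbonyl group, C6 double-bonded to O2, and a chain of two nitrogens on C6. H9 passes from C9 to C6, and H5 passes from N5 to O2. The bonds C9-H9 and N5-H5 break, and the bonds C6-H9 and O2-H5 form. C6-O2 drops to a single bond, and N5-C9 rises to a double bond. At the transition state the reacting atoms C9, H9, C6, O2, H5 and N5 form a ring of six atoms.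

The forecaster expected H9 to travel as a hydride and H5 as a proton. It reasoned that the C9-H9 bond would be strong and that the nitrogen lone pair next to C6 would make C6 less eager to accept a hydride. It also expected the step to be somewhat uphill since the product from partner A would be a less stable arrangement of its atoms. The forecaster concluded that these points would raise the barrier. It judged the figure from what thermal transfers of a hydride and a proton between neutral closed-shell molecules should cost. For the geometry, the forecaster expected H9 to lie roughly midway between C9 and C6. O2-H5 should stand closer to its final length. The forecaster also expected a central transition state for a cyclic transfer that would be uphill and look synchronous.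

Now to the calculation, and to the energies. The level is ωB97M-V/def2-TZVP//B3LYP-D3(BJ)/def2-SVP in the gas phase and the energies are given in electronic energy, unless something else is named; a barrier is counted from the separated molecules. On the geometries optimised at B3LYP-D3(BJ)/def2-SVP, the saddle point's and those of the minima on both sides, the barrier in electronic energy above the separated molecules in the gas phase comes to 42.0 kcal/mol at B3LYP-D3(BJ)/def2-SVP, 48.4 kcal/mol at M06-2X/def2-TZVP and 50.6 kcal/mol at ωB97M-V/def2-TZVP. The blind forecast of 40.0 kcal/mol for the barrier in electronic energy above the separated molecules at ωB97M-V/def2-TZVP//B3LYP-D3(BJ)/def2-SVP in the gas phase lies 10.6 kcal/mol under the calculated value.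

For the step from end to end, the calculation gives a 15.6 kcal/mol reaction energy in electronic energy between the separate, relaxed molecules of the two sides at ωB97M-V/def2-TZVP//B3LYP-D3(BJ)/def2-SVP in the gas phase. Next comes the price of distorting each partner to its transition-state geometry, and here the electronic distortion energy of partner A at B3LYP-D3(BJ)/def2-SVP in the gas phase, 79.8 kcal/mol, is larger than that of partner B, 24.1 kcal/mol. Set against that stands an electronic interaction energy of -61.9 kcal/mol between the two distorted partners at the transition state at B3LYP-D3(BJ)/def2-SVP in the gas phase.

Now the geometry, beginning with the two bonds that form. The path ends with C6-H9 measuring 1.12 Å at the product end of the path, and the optimised transition state has C6-H9 measuring 1.35 Å at the transition state. The forecast of 1.40 Å for C6-H9 is 0.05 Å longer than the calculated value and counts as a hit. The path likewise ends with O2-H5 measuring 0.97 Å at the product end of the path, and the same structure has O2-H5 measuring 1.08 Å at the transition state. The forecast of 1.25 Å for O2-H5 is 0.17 Å longer than the calculated value.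

The two bonds that break begin with C9-H9 measuring 1.12 Å at the reactant end of the path and N5-H5 measuring 1.03 Å. At the saddle point they stand at C9-H9 measuring 1.37 Å at the transition state and N5-H5 measuring 1.45 Å.

Lengths alone leave the electrons out, so we turn to bond orders and charges. Charges are IAO charges and bond orders are Wiberg bond orders in the IAO basis, at B3LYP-D3(BJ)/def2-SVP. Among the bonds that form, the bond order of O2-H5 at the transition state, 0.56, is larger than that of C6-H9, 0.48. Among the bonds that break, the bond order of N5-H5 at the transition state, 0.32, is smaller than that of C9-H9, 0.42. The two bonds between heavy atoms show N5-C9 with a bond order of 1.61 at the transition state and C6-O2 with a bond order of 1.18. As for the charge between the molecules, partner A has given up 0.10 e of charge at the transition state, and partner B has taken up 0.10 e of charge at the transition state.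

That leaves the overall look of the path. The path runs in one stage. On average the four forming and breaking bonds stand at 59% of their change in bond order at the transition state, and the saddle point has a synchronicity of 0.92 at the transition state. On where that saddle point sits along the path, the blind forecast that the transition state would be central holds: the transition state is central.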